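`C[Si](C)(C)/[CH:1]=[CH:6]/[CH2:5][B:8](Cl)Cl`

What happens to the shift of a dichloroboryl group along an allyl chain when the group on C1 is a trimethylsilyl group in one case and a cyanomethyl group in the other?

The trimethylsilyl member is drawn as `C[Si](C)(C)/[CH:1]=[CH:6]/[CH2:5][B:8](Cl)Cl>>C[Si](C)(C)[C@H:1]([CH:6]=[CH2:5])[B:8](Cl)Cl`, and the cyanomethyl member as `N#CC/[CH:1]=[CH:6]/[CH2:5][B:8](Cl)Cl>>N#CC[C@H:1]([CH:6]=[CH2:5])[B:8](Cl)Cl`. In both reactants B8 carries two chlorines and sits on C5, C5 is joined to C6, and C6 is double-bonded to C1. The varied group stands on C1, the atom that gains a bond to B8. Silicon is attached directly to C1 in one member, and in the other a methylene carbon bearing the cyano group is attached there. B8-C1 forms and B8-C5 breaks in the same step. C5-C6 rises to a double bond and C6-C1 drops to a single bond. Both products carry B8 and the varied group on the same carbon, C1.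

From the structures alone, one would expect the outcome to hang on how well C1 can give electron density to boron. The forecaster reasoned that the trimethylsilyl group would raise the electron density at C1. It expected the cyanomethyl group to pull density away from C1 and to make the alkene a poorer donor toward boron. The forecaster argued that boron and silicon on one carbon would stabilise the product and with it the transition state. The forecaster thought that the size of the trimethylsilyl group would cost something in the cyclic transition state, but it judged that electronic effects should outweigh that cost. The forecaster concluded that the trimethylsilyl member would have the lower barrier, and it guessed the size of the gap as well.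

Here the level is ωB97M-V/def2-TZVP//B3LYP-D3(BJ)/def2-SVP in the gas phase, energies are told in electronic energy and a barrier is measured from the reactant at its lowest located minimum, save where something else is named. Concerning the order of the two barriers, the blind forecast that the trimethylsilyl member would have the lower barrier holds: the barrier in electronic energy above the reactant at its lowest located minimum at ωB97M-V/def2-TZVP//B3LYP-D3(BJ)/def2-SVP in the gas phase for the trimethylsilyl member, 19.0 kcal/mol, is lower than that for the cyanomethyl member, 22.5 kcal/mol. The blind forecast of 3.0 kcal/mol for the gap by which the trimethylsilyl member would lie below the other, both barriers taken in electronic energy above the reactant at its lowest located minimum at ωB97M-V/def2-TZVP//B3LYP-D3(BJ)/def2-SVP in the gas phase, came out 0.5 kcal/mol too small, which counts as a hit. Going from the cyanomethyl group to the trimethylsilyl group on C1, the barrier in electronic energy above the reactant at its lowest located minimum at ωB97M-V/def2-TZVP//B3LYP-D3(BJ)/def2-SVP in the gas phase of the trimethylsilyl member lies 3.5 kcal/mol below that of the cyanomethyl member.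

Now the transition states of the two members. Bond orders are Wiberg bond orders in the IAO basis and charges are IAO charges, at B3LYP-D3(BJ)/def2-SVP. The bond that ends on the carbon carrying the varied group is B8-C1, and its partner in the exchange at boron is B8-C5. B8-C1 is further along than B8-C5 at the transition state of the trimethylsilyl member, and at the transition state of the cyanomethyl member, B8-C1 is further along than B8-C5. Along the path, the transition state is central in both members. Across the pair, the two members are about the same in the share of its change in bond order that B8-C1 has made, the share of its change in bond order that B8-C5 has made, the charge on B8 and the charge on C5, all at the transition state.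

The two members part at C1 itself, the atom bearing the varied group. There, the charge on C1 at the transition state of the trimethylsilyl member, -0.47 e, is more negative than that at the transition state of the cyanomethyl member, -0.17 e.

The step ends in `C=C[C@H](B(Cl)Cl)[Si](C)(C)C` for the trimethylsilyl member and in `C=C[C@@H](CC#N)B(Cl)Cl` for the cyanomethyl member. For these end points, the reaction energy in electronic energy between the reactant and the product, each at its lowest located minimum at ωB97M-V/def2-TZVP//B3LYP-D3(BJ)/def2-SVP in the gas phase for the trimethylsilyl member, -4.9 kcal/mol, is lower than that for the cyanomethyl member, 2.2 kcal/mol. Finally, the barrier in electronic energy above the reactant at its lowest located minimum at B3LYP-D3(BJ)/def2-SVP in the gas phase for the cyanomethyl member, 24.7 kcal/mol, is higher than that for the trimethylsilyl member, 21.2 kcal/mol.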